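Question: for the reaction `N=[C:6]=[NH:2].C[NH:8][N:5](C)[CH3:9]>>[H]/N=[C:6](\[NH2:2])[CH3:9].C/[N:8]=[N:5]/C`, what did a forecast made from the structures alone say about the barrier, the changing bonds and the position of the transition state, and what does the calculation give for each?

The forecaster pictured a double group transfer on first seeing the structures. It reasoned that `CNN(C)C` would hand a hydrogen and a methyl group to `N=C=N` inside a small ring of reacting atoms. The forecaster argued that moving a methyl carbon between two partners within such a ring should be costly, since the ring would forbid the collinear arrangement that substitution at carbon prefers. The forecaster thought this cost would decide the height of the barrier, and it expected the hydrogen transfer to the basic nitrogen to be easy by comparison. The methyl group was expected to sit between its two partners at the transition state, with its new carbon-carbon contact stretched beyond a normal bond. The forecaster assumed that the methyl motion would define the transition state, and that the hydrogen would be only partly shifted from its nitrogen. With the methyl group in the middle and the hydrogen mostly in place, the forecaster judged that the transition state would be central.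

As drawn, two bonds form, C9-C6 and N2-H8. Two bonds break, N5-C9 and N8-H8. The products are `[H]/N=C(/C)N` and `C/N=N/C`. The reacting atoms form a ring of six atoms at the transition state.

The energies are electronic energies at B3LYP-D3/TZVP in the gas phase, each side as the set optimised it, each molecule on its own: the energies and the saddle point come from the RGD1 data set, which assigned the saddle point to this reaction with a trained classifier and reports no path followed from it at a DFT level. Ours are the bond orders (Wiberg, IAO basis) and the IAO charges, at B3LYP-D3(BJ)/def2-SVP on the set's geometries.

The methyl carbon comes up for inspection at the head of the answer. The optimised saddle point has a C9-C6 distance of 2.13 Å at the transition state, and the forecast of 2.15 Å for C9-C6 was 0.02 Å too long, which counts as a hit. On the other side of the methyl carbon the geometry shows an N5-C9 distance of 2.26 Å. The hydrogen is the next atom to look at. The computed structure has an N8-H8 distance of 1.04 Å. The forecast of 1.15 Å for N8-H8 was 0.11 Å too long, which counts as a hit. Toward the accepting nitrogen there is an N2-H8 distance of 1.81 Å.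

Now the bond orders, taken as shares of each bond's change. For the methyl carbon, N5-C9 stands at 62% of its change in bond order, and C9-C6 stands at 41% of its change in bond order. For the hydrogen, N8-H8 stands at 15% of its change in bond order, and N2-H8 stands at 13% of its change in bond order. On average the four forming and breaking bonds stand at 33% of their change in bond order. On the position of the saddle point, the blind forecast that the transition state would be central does not hold: the transition state is early.

The energies remain. The calculation finds a -14.6 kcal/mol reaction energy. For the way back there is a reverse barrier of 88.3 kcal/mol above the separate products. In the forward direction the saddle point stands at a barrier of 73.7 kcal/mol above the separate reactants. The blind forecast of 68.0 kcal/mol for the barrier was 5.7 kcal/mol too low.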